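What sits on the reacting atoms in `CC(=O)[C:1]([C:9](C)=[O:4])=[C:2]=[O:5].C[C:10]#[CH:7]>>CC(=O)[c:1]1[c:9](C)[o:4][c:10](C)[cH:7][c:2]1=[O:5]`? C1 carries an acetyl group and is also bonded to C9, the carbonyl carbon of a second acetyl group, whose oxygen is O4. C1 is doubly bonded to the ketene carbon C2, which carries O5. In the alkyne, C10 bears a methyl group and C7 bears a hydrogen. Two bonds have to form, O4-C10 and C2-C7. The drawn product has a six-membered ring holding one oxygen. As drawn, from left to right, this step is a [4+2] cycloaddition of an alpha-oxoketene with an alkyne to a 4H-pyran-4-one.

What should this pairing cost, before any number is at hand? The forecaster reasoned that C7 should attack the electrophilic ketene carbon C2 and that this should ease the climb. The forecaster thought that an alkyne would be a weak partner, and that its methyl group would give little help. What about the energy of the whole step? The forecaster argued that the loss of the ketene and of one alkyne pi bond would be repaid by two new bonds and a conjugated ring.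

A height needs a convention before it means anything. Energies are given in electronic energy at ωB97M-V/def2-TZVP//B3LYP-D3(BJ)/def2-SVP in the gas phase, unless something else is named, and a barrier is counted from the separated molecules. The calculation finds a 19.2 kcal/mol barrier in electronic energy above the separated molecules at ωB97M-V/def2-TZVP//B3LYP-D3(BJ)/def2-SVP in the gas phase. The blind forecast of 22.0 kcal/mol for the barrier in electronic energy above the separated molecules at ωB97M-V/def2-TZVP//B3LYP-D3(BJ)/def2-SVP in the gas phase came out 2.8 kcal/mol too high.

From where should that height be counted? The partners can also lie together in a complex at the reactant end of the path, and that minimum is a starting point of its own. Measured from there, the computed step has a 24.5 kcal/mol barrier in electronic energy above the complex of the two partners at ωB97M-V/def2-TZVP//B3LYP-D3(BJ)/def2-SVP in the gas phase. The same question can be put to the level on which the geometries were optimised. Counted from the complex of the two partners the barrier in electronic energy at B3LYP-D3(BJ)/def2-SVP in the gas phase is 7.0 kcal/mol higher than counted from the separated molecules. Keep basis-set superposition in mind: with a double-zeta basis, partners that sit close use each other's basis functions, so the complex and the saddle point both come out a few kcal/mol too low relative to the separated molecules.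

What remains to be checked is the method. The structures now stay fixed, and only the energy evaluated on them changes. The barrier in electronic energy above the separated molecules in the gas phase, always with the saddle point and the minima on both sides as optimised at B3LYP-D3(BJ)/def2-SVP, comes to 11.9 kcal/mol at B3LYP-D3(BJ)/def2-SVP, 15.8 kcal/mol at B3LYP/6-31G(d), 18.2 kcal/mol at M06-2X/6-311+G(d,p), 19.6 kcal/mol at M06-2X/def2-TZVP and 19.2 kcal/mol at ωB97M-V/def2-TZVP. Each departure from the reference deserves its own figure. For the first, going from B3LYP-D3(BJ)/def2-SVP to B3LYP/6-31G(d)//B3LYP-D3(BJ)/def2-SVP, in electronic energy in the gas phase, raises the barrier, counted from the separated molecules, by 3.9 kcal/mol. Next, going from B3LYP-D3(BJ)/def2-SVP to M06-2X/6-311+G(d,p)//B3LYP-D3(BJ)/def2-SVP, in electronic energy in the gas phase, raises the barrier, counted from the separated molecules, by 6.3 kcal/mol. Finally, going from B3LYP-D3(BJ)/def2-SVP to M06-2X/def2-TZVP//B3LYP-D3(BJ)/def2-SVP, in electronic energy in the gas phase, raises the barrier, counted from the separated molecules, by 7.7 kcal/mol.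

One thing is still unknown: where the step leads. The step carries a -55.6 kcal/mol reaction energy in electronic energy between the separate, relaxed molecules of the two sides at ωB97M-V/def2-TZVP//B3LYP-D3(BJ)/def2-SVP in the gas phase. The blind forecast of -55.0 kcal/mol for the reaction energy in electronic energy between the separate, relaxed molecules of the two sides at ωB97M-V/def2-TZVP//B3LYP-D3(BJ)/def2-SVP in the gas phase came out 0.6 kcal/mol too high, which counts as a hit. The path has a -50.3 kcal/mol reaction energy in electronic energy between the minima at the two ends of the path at ωB97M-V/def2-TZVP//B3LYP-D3(BJ)/def2-SVP in the gas phase. The same path has a -55.4 kcal/mol reaction energy in electronic energy between the minima at the two ends of the path at B3LYP-D3(BJ)/def2-SVP in the gas phase.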